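In `c1coc([C:8]#[CH:3])n1.C[S:4][OH:6]>>C[S@:4](/[CH:3]=[CH:8]/c1ncco1)=[O:6]`, two bonds have to form, C8-H6 and C3-S4, and one has to break, O6-H6. As drawn, from left to right, this step is a syn addition of a sulfenic acid to an alkyne over five centres, giving the vinyl sulfoxide. Partner A is `[CH:3]#[C:8]c1ncco1`, which bears C3 and C8, and partner B is `C[S:4][OH:6]`, which bears S4, O6 and H6.

What stands on the reacting atoms? Partner A carries a five-membered ring with one nitrogen and one oxygen. That ring is bonded to C8, and C3 bears a hydrogen. In partner B, S4 bears a methyl group and O6, and O6 bears H6. C8-C3 is drawn triple in partner A and S4-O6 single in partner B, and both are drawn double in the product, where the former H6 stands on C8 and S4 bears the methyl group, C3 and O6. So H6 has to pass from O6 to C8, and S4 has to take up C3. That leaves several things open. How long are the reacting bonds at the transition state, and how far has each come? Which partner gives electrons? What does it cost to bend each partner into shape? How high is the barrier, and where does the step end?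

Start with the lengths. The optimised structure of the transition state has 1.57 Å for C8-H6 and 2.31 Å for C3-S4 and 1.09 Å for O6-H6 at the transition state. For scale, the two new bonds come to a C8-H6 distance of 1.10 Å at the product end of the path and a C3-S4 distance of 1.81 Å. The bond that breaks starts from an O6-H6 distance of 0.99 Å at the reactant end of the path.

By bond order is meant the Wiberg bond order in the IAO basis, by charge the IAO charge, at B3LYP-D3(BJ)/def2-SVP. In these terms, how far has each bond come? C8-H6 has made 29% of its change in bond order at the transition state, C3-S4 has made 49% of its change in bond order, and O6-H6 has made 21% of its change in bond order. The bond drawn triple in partner A appears there as C8-C3 with a bond order of 2.28.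

Which of the two new bonds is further along? C3-S4 is further along than C8-H6 at the transition state, because the bond order of C3-S4 at the transition state, 0.43, is larger than that of C8-H6, 0.26. And how does the new bond to sulfur stand against the bond that breaks? At the transition state, O6-H6 is less advanced than C3-S4.

Where between reactant and product does this point lie? On average the three forming and breaking bonds stand at 33% of their change in bond order at the transition state, and this is an early transition state. As for the course of the step, the path has a single stage.

Which partner gives electrons on the way to this point? Partner B has given up 0.25 e of charge at the transition state, and partner A has taken up 0.25 e of charge at the transition state. Among the frontier orbitals, the gap from the HOMO of partner A to the LUMO of partner B at B3LYP-D3(BJ)/def2-SVP, 6.7 eV, is larger than the gap from the HOMO of partner B to the LUMO of partner A at B3LYP-D3(BJ)/def2-SVP, 4.8 eV.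

Now the energies come in, and here the level is ωB97M-V/def2-TZVP//B3LYP-D3(BJ)/def2-SVP in the gas phase, energies are told in electronic energy and a barrier is measured from the complex of the two partners, save where something else is named. What does it cost to bend each partner into its shape at the transition state? The electronic distortion energy of partner A at B3LYP-D3(BJ)/def2-SVP in the gas phase, 18.3 kcal/mol, is larger than that of partner B, 10.8 kcal/mol. Set against this cost stands an electronic interaction energy of -24.0 kcal/mol between the two distorted partners at the transition state at B3LYP-D3(BJ)/def2-SVP in the gas phase.

How high is the barrier? The calculation gives a barrier of 19.2 kcal/mol at ωB97M-V/def2-TZVP//B3LYP-D3(BJ)/def2-SVP in the gas phase, in electronic energy, above the complex of the two partners. And where does the step end? It closes with a -27.4 kcal/mol reaction energy at ωB97M-V/def2-TZVP//B3LYP-D3(BJ)/def2-SVP in the gas phase, in electronic energy, between the minima at the two ends of the path.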